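`CC(=O)[N-:1][N+:6](C)=[CH2:3].C/[CH:2]=[CH:8]/[N+](=O)[O-]`

C3-C2 and N1-C8: are these the bonds to be made, and which bonds give way, in `CC(=O)[N-:1][N+:6](C)=[CH2:3].C/[CH:2]=[CH:8]/[N+](=O)[O-]>>CC(=O)[N:1]1[N:6](C)[CH2:3][C@H:2](C)[C@H:8]1[N+](=O)[O-]`?

The step drawn here, read from left to right, is a 1,3-dipolar cycloaddition of an azomethine imine to an alkene.

Both are new on the product side, and each links one molecule to the other. Nothing is cut in two. C3-N6 drops to a single bond, and C2-C8 drops to a single bond.

What is the molecule on the left? It is an open chain of C3, N6 and N1. C3 is a methylene end, doubly bonded to N6. N6 carries a methyl group and the formal positive charge. N1, singly bonded to N6, carries an acetyl group and the formal negative charge.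

And its partner? It is an alkene with one hydrogen on each of its two doubly bonded carbons. C2 bears a methyl group, C8 bears a nitro group, and these two groups stand trans across the double bond.

What comes out? The product is a single molecule with a five-membered ring of two adjacent nitrogens and three carbons. N1 and N6 now carry no formal charge. C2 and C8 are stereocentres, each drawn with a defined configuration.

The geometries come from B3LYP-D3(BJ)/def2-SVP and stay the same at both levels; reaction energies are differences between the separate, relaxed molecules of the two sides; all energies are electronic energies in the gas phase. At B3LYP/def2-SVP this step's reaction energy is -35.3 kcal/mol; at B3LYP-D3(BJ)/def2-SVP it is -45.5 kcal/mol, a shift of -10.2 kcal/mol. Within the class, over 238 counted steps, the median shift is -8.8 kcal/mol, with eight of ten between -10.7 kcal/mol and -7.3 kcal/mol; this step, one of those counted, lies inside that span. For a further step of this class, the reaction energy at B3LYP-D3(BJ)/def2-SVP is estimated as the one at B3LYP/def2-SVP less 8.8 kcal/mol; 1.9 kcal/mol is the margin (how far that span reaches from its median); it is the shift's spread that the margin measures: how near either level comes to the true value is another matter. On this step: -35.3 kcal/mol less 8.8 kcal/mol gives -44.1 kcal/mol; at B3LYP-D3(BJ)/def2-SVP the calculation gives -45.5 kcal/mol, a gap of 1.4 kcal/mol, inside the margin.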